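`COc1ccc([C@H:1]([CH:2]=[CH2:3])[O:7][C:5](C(F)(F)F)=[NH:9])cc1`

Start with a ring of six atoms, C1, C2, C3, N9, C5 and O7: these are the reacting atoms at the saddle point, and the ring they form there is a chair. Now read the step as drawn: `COc1ccc([C@H:1]([CH:2]=[CH2:3])[O:7][C:5](C(F)(F)F)=[NH:9])cc1>>COc1ccc(/[CH:1]=[CH:2]/[CH2:3][NH:9][C:5](C(F)(F)F)=[O:7])cc1`. The step drawn here, read from left to right, is a [3,3]-sigmatropic rearrangement of an allylic imidate to an amide (the Overman type).

What can you read off the structures? In the reactant, O7 is bonded to both C1 and C5. C1 carries the ring with the methoxy group, and C5 carries the trifluoromethyl group. N9 is doubly bonded to C5, and C3 stands at the end of the C2-C3 double bond. Which bonds have to change? N9-C3 forms and O7-C1 breaks. C5-O7 rises to a double bond and N9-C5 drops to a single bond. C1-C2 rises to a double bond and C2-C3 drops to a single bond.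

Where do the geometries come from? The saddle point and the minima on both sides were optimised at B3LYP-D3(BJ)/def2-SVP. Every other level you meet in this case is a single point on those geometries. So two questions are open. How high is the barrier at each level? And how far apart do those values lie? Unless something else is named, barriers are counted from the reactant at its lowest located minimum and given in electronic energy, in the gas phase, at B3LYP-D3(BJ)/def2-SVP.

Begin with the barriers. The geometry's own level has a barrier of 25.3 kcal/mol above the reactant at its lowest located minimum, in electronic energy at B3LYP-D3(BJ)/def2-SVP in the gas phase. Your second level brings a barrier of 25.6 kcal/mol above the reactant at its lowest located minimum, in electronic energy at B3LYP/6-31G(d)//B3LYP-D3(BJ)/def2-SVP in the gas phase. Moving on to the third, you find a barrier of 30.2 kcal/mol above the reactant at its lowest located minimum, in electronic energy at PBE0-D3(BJ)/def2-SVP//B3LYP-D3(BJ)/def2-SVP in the gas phase. The fourth gives a barrier of 32.9 kcal/mol above the reactant at its lowest located minimum, in electronic energy at M06-2X/6-311+G(d,p)//B3LYP-D3(BJ)/def2-SVP in the gas phase.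

What about the product, set against the reactant? Keep the same sequence of levels. The geometry's own level has a reaction energy that comes to -23.4 kcal/mol between the reactant and the product, each at its lowest located minimum, in electronic energy at B3LYP-D3(BJ)/def2-SVP in the gas phase. The second level brings a reaction energy that comes to -23.0 kcal/mol between the reactant and the product, each at its lowest located minimum, in electronic energy at B3LYP/6-31G(d)//B3LYP-D3(BJ)/def2-SVP in the gas phase. For the third, you read a reaction energy that comes to -24.8 kcal/mol between the reactant and the product, each at its lowest located minimum, in electronic energy at PBE0-D3(BJ)/def2-SVP//B3LYP-D3(BJ)/def2-SVP in the gas phase. The fourth gives a reaction energy that comes to -19.2 kcal/mol between the reactant and the product, each at its lowest located minimum, in electronic energy at M06-2X/6-311+G(d,p)//B3LYP-D3(BJ)/def2-SVP in the gas phase.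

Now back to the barriers: how far does each level stand from the reference? Take the second level again. With B3LYP-D3(BJ)/def2-SVP as the reference, B3LYP/6-31G(d)//B3LYP-D3(BJ)/def2-SVP moves the barrier, counted from the reactant at its lowest located minimum, by no more than 0.3 kcal/mol, in electronic energy in the gas phase: the two values count as about the same. What of the third? With B3LYP-D3(BJ)/def2-SVP as the reference, PBE0-D3(BJ)/def2-SVP//B3LYP-D3(BJ)/def2-SVP gives a barrier, counted from the reactant at its lowest located minimum, that is 4.9 kcal/mol higher, in electronic energy in the gas phase. And the fourth? With B3LYP-D3(BJ)/def2-SVP as the reference, M06-2X/6-311+G(d,p)//B3LYP-D3(BJ)/def2-SVP gives a barrier, counted from the reactant at its lowest located minimum, that is 7.6 kcal/mol higher, in electronic energy in the gas phase.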